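Notes to self on the allyl aryl ether `C=CCOc1ccccc1N(C)C` going to the dienone `C=CC[C@H]1C=CC=C(N(C)C)C1=O`. What the forecaster could see was the two drawn structures, the list of bonds that change, and the level and medium that were asked for. What it could not see was any number of the calculation, neither an energy nor a length nor a bond order.

Reading the structures myself before anything else. The labelled reaction is `CN(C)c1c[cH:11][cH:10][cH:2][c:1]1[O:9][CH2:6][CH:7]=[CH2:8]>>CN(C)C1=C[CH:11]=[CH:10][C@H:2]([CH2:8][CH:7]=[CH2:6])[C:1]1=[O:9]`. O9 sits on ring carbon C1 and carries the allyl chain C6, C7, C8. The neighbour of C1 on one side is C2, which bears a hydrogen; the neighbour on the other side bears the dimethylamino group. O9-C6 breaks and C2-C8 forms. In the drawing C1-O9 rises to a double bond, C6-C7 rises to a double bond, and C7-C8 drops to a single bond. The atoms O9, C6, C7, C8, C2 and C1 close a ring of six at the saddle point, with the chair shape. C2 ends up as a carbon with four single bonds, with the allyl group on it.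

Now the forecast, kept short. The forecaster reasoned that the dimethylamino group pushes electron density through the ring toward the oxygen end, and that this should ease the breaking of the ether bond. The forecaster thought the barrier should therefore lie somewhat under the usual value for the unsubstituted aryl ether. The forecaster pictured a dissociative saddle point, in which the oxygen-carbon bond would be stretched while the new carbon-carbon bond would still be long. The forecaster argued that the product should lie above the reactant in energy, since the benzene ring gives up its cyclic conjugation. It reasoned that the saddle point would for that reason sit past the midpoint of the bond changes, and it guessed a late one.

On to the geometry of the optimised saddle point, which carries a single imaginary frequency of 335i cm-1. For the new carbon-carbon bond the structure has a C2-C8 distance of 2.26 Å at the transition state, against a C2-C8 distance of 1.57 Å at the product end of the path. The blind forecast of 2.25 Å for C2-C8 at the transition state is 0.01 Å shorter than the calculated value and counts as a hit. The ether bond starts from an O9-C6 distance of 1.44 Å at the reactant end of the path and reaches an O9-C6 distance of 2.17 Å at the transition state. On this second length, the forecast of 1.95 Å for O9-C6 is 0.22 Å shorter than the calculated value.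

The height of the climb comes next, and it needs a convention: what follows is electronic energy at PBE0-D3(BJ)/def2-SVP on geometries from B3LYP-D3(BJ)/def2-SVP in the gas phase wherever nothing else is named, with each barrier counted from the minimum at the reactant end of the path. The calculation finds a 32.3 kcal/mol barrier in electronic energy above the minimum at the reactant end of the path at PBE0-D3(BJ)/def2-SVP//B3LYP-D3(BJ)/def2-SVP in the gas phase. The blind forecast of 32.0 kcal/mol for the barrier in electronic energy above the minimum at the reactant end of the path at PBE0-D3(BJ)/def2-SVP//B3LYP-D3(BJ)/def2-SVP in the gas phase lies 0.3 kcal/mol under the calculated value and counts as a hit. For my own bookkeeping, the step ends with an 8.1 kcal/mol reaction energy in electronic energy between the minima at the two ends of the path at PBE0-D3(BJ)/def2-SVP//B3LYP-D3(BJ)/def2-SVP in the gas phase.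

What remains is how far along the bonds are at the saddle point. A word on the bookkeeping here: the charges are IAO charges and the bond orders are of Wiberg's kind, in the IAO basis, at B3LYP-D3(BJ)/def2-SVP. The two bonds of the list that form and break show up as C2-C8 with a bond order of 0.34 at the transition state and O9-C6 with a bond order of 0.27. Turned into progress, C2-C8 has made 36% of its change in bond order, and O9-C6 has made 71% of its change in bond order. As for the sequence, along the path C2-C8 lags behind O9-C6, and the path runs in one stage. The oxygen side of the ring has C1-O9 with a bond order of 1.46 at the transition state, and the allyl chain has C6-C7 with a bond order of 1.52 next to C7-C8 with a bond order of 1.43. Over the changing bonds the analysis comes to a synchronicity of 0.68 at the transition state. For the pair as a whole, the two forming and breaking bonds have made 54% of their change in bond order on average at the transition state. Where that puts the saddle point on the path: the blind forecast that the transition state would be late does not hold: the saddle point is central.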